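The forecaster could see the drawn structures, the bonds that change, the level, the medium and the question asked, and it could see no number of the calculation. The reaction as drawn is `C=[CH:8][C:6](=C)N.[H]/N=[C:3](/C)[NH2:4]>>[H]/N=[C:3](/C)[CH:8]=C.C=[C:6](N)[NH2:4]`. Here partner A is `C=[CH:8][C:6](=C)N`, which bears C6 and C8, and partner B is `[H]/N=[C:3](/C)[NH2:4]`, which bears C3 and N4. In partner A, C6 carries an amino group and a methylene end, and C8 carries a second methylene end through its double bond. In partner B, C3 carries a methyl group, an imine nitrogen and the amino nitrogen N4. Two bonds form, C3-C8 and N4-C6, and two break, C6-C8 and C3-N4. So N4 passes from C3 to C6, and C8 with its methylene end passes from C6 to C3. The products are `[H]/N=[C:3](/C)[CH:8]=C` and `C=[C:6](N)[NH2:4]`. The reacting atoms C3, N4, C6 and C8 make up a ring of four atoms at the transition state.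

The forecaster pictured a group exchange with two bonds partly made and two partly broken in that ring. It reasoned that a cyclic array of four atoms would be electronically unfavourable. The forecaster reasoned that C3 would act as an electrophilic centre and that N4 would leave as an amide-like group. It argued that this polarity would bring the barrier below that of a purely hydrocarbon exchange, but that it would not make the step facile. The forecaster judged that the products would be about as stabilised as the reactants. It concluded that the step should be close to thermoneutral and that the transition state should sit near the middle of the path. It guessed a figure for the barrier. The forecaster guessed a distance for the forming C3-C8 bond and one for the breaking C6-C8 bond.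

Now the energies. The level is B3LYP-D3(BJ)/def2-SVP in the gas phase and the energies are given in electronic energy, unless something else is named; a barrier is counted from the separated molecules. The calculation yields a barrier in electronic energy above the separated molecules at M06-2X/def2-TZVP//B3LYP-D3(BJ)/def2-SVP in the gas phase that comes to 97.1 kcal/mol. A further functional gives a barrier in electronic energy above the separated molecules at ωB97M-V/def2-TZVP//B3LYP-D3(BJ)/def2-SVP in the gas phase that comes to 97.3 kcal/mol. The reference value is a barrier in electronic energy above the separated molecules at B3LYP-D3(BJ)/def2-SVP in the gas phase that comes to 92.0 kcal/mol, and the blind forecast of 65.0 kcal/mol for the barrier in electronic energy above the separated molecules at B3LYP-D3(BJ)/def2-SVP in the gas phase came out 27.0 kcal/mol too low. Across the whole step there is a reaction energy in electronic energy between the separate, relaxed molecules of the two sides at B3LYP-D3(BJ)/def2-SVP in the gas phase that comes to 6.3 kcal/mol. At this level, and between the separate molecules, the step is more uphill than the forecaster's guess of close to thermoneutral.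

What the two molecules pay to reach the saddle point comes next. The electronic distortion energy of partner A at B3LYP-D3(BJ)/def2-SVP in the gas phase, 100.4 kcal/mol, is larger than that of partner B, 15.1 kcal/mol. Between them stands an electronic interaction energy of -23.4 kcal/mol between the two distorted partners at the transition state at B3LYP-D3(BJ)/def2-SVP in the gas phase. On the frontier orbitals, the gap from the HOMO of partner A to the LUMO of partner B at B3LYP-D3(BJ)/def2-SVP, 6.6 eV, is larger than the gap from the HOMO of partner B to the LUMO of partner A at B3LYP-D3(BJ)/def2-SVP, 5.8 eV.

The ring itself is the next question. For the new carbon-carbon bond the path offers C3-C8 at 1.49 Å at the product end of the path, and the optimised saddle point has C3-C8 at 2.31 Å at the transition state. The forecast of 2.10 Å for C3-C8 came out 0.21 Å too short. The breaking carbon-carbon bond starts from C6-C8 at 1.47 Å at the reactant end of the path and reaches C6-C8 at 2.13 Å at the transition state. The forecast of 2.15 Å for C6-C8 came out 0.02 Å too long, which counts as a hit. The two remaining bonds of the ring show N4-C6 at 1.50 Å and C3-N4 at 1.54 Å.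

For the electronic description, bond orders are Wiberg bond orders in the IAO basis and charges are IAO charges. Between the partners, partner B has given up 0.38 e of charge at the transition state, and partner A has taken up 0.38 e of charge at the transition state. On the nitrogen, the reactant end has N4 with a charge of -0.50 e at the reactant end of the path, and the saddle point has N4 with a charge of -0.21 e at the transition state. N4 becomes less negative between these two points, so the guess that it would leave as an amide-like group does not hold at the transition state. On the carbon that migrates, the same two points have C8 with a charge of -0.14 e at the reactant end of the path and C8 with a charge of -0.36 e at the transition state.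

How far has each bond come? The bond order of C3-C8 at the transition state, 0.21, is smaller than that of N4-C6, 0.86, and the bond order of C6-C8 at the transition state, 0.35, is smaller than that of C3-N4, 0.82. For the two bonds to C3, C3-C8 has made 21% of its change in bond order at the transition state, and C3-N4 has made 31% of its change in bond order. For the two bonds to C6, N4-C6 has made 78% of its change in bond order, and C6-C8 has made 68% of its change in bond order. The path runs in one stage, and on average the four forming and breaking bonds stand at 49% of their change in bond order at the transition state. The blind forecast that the transition state would be central holds: the transition state is central.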